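Student: How high is the barrier when this fluorinated diene closes a ring with the aldehyde, and what does the transition state look like?

Let us begin with what the forecaster could see, and what stayed hidden from it. It had the drawn structures, the list of bonds that change, the method and the medium. It had no energy, no length and no bond order from the calculation.

The whole step is `C[C:5](=[CH2:4])[C:3](F)=[CH2:8].C[CH:6]=[O:7]>>C[C:5]1=[C:3](F)[CH2:8][O:7][C@H:6](C)[CH2:4]1`. To name the molecules, partner A is `[CH2:4]=[C:5](C)[C:3](=[CH2:8])F`, which bears C3, C4, C5 and C8, and partner B is `C[CH:6]=[O:7]`, which bears C6 and O7. In partner A a methyl group sits on C5 and a fluorine on C3, and the two methylene ends are C4 and C8. In partner B the carbon C6 carries a methyl group and is doubly bonded to O7. Two bonds form, C4-C6 and C8-O7, and the product is a six-membered ring that holds one oxygen atom.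

Now the forecast. The forecaster reasoned that the diene would supply electron density and that the carbonyl group would accept it. It reasoned that the methyl group on C5 should make C4 the stronger nucleophilic end. The forecaster thought that the fluorine on C3 would leave C8 the weaker nucleophilic end. It expected C4 to pair with the more electrophilic carbonyl carbon, so that the carbon-carbon contact should be the shorter of the two. The contact from C8 to the oxygen was expected to be clearly the longer one. On the energy, the forecaster judged the carbonyl group a weak partner for a diene, with no acid at hand to help it. It reasoned that the diene should bring no strong help either, so the climb was expected to be costly. With one new bond partly developed and the other still long, the forecaster concluded that the transition state should be central.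

Now the calculation, beginning with geometry. In the endo saddle point the reacting atoms make a ring of six atoms, and the optimised structure has C4-C6 at 1.99 Å at the transition state. On that distance, the forecast of 2.05 Å for C4-C6 came out 0.06 Å too long, which counts as a hit. The other closing contact is C8-O7 at 2.06 Å. The forecast of 2.30 Å for C8-O7 came out 0.24 Å too long.

To ask how far the bonds have come we need a definition: by bond order is meant the Wiberg bond order in the IAO basis, by charge the IAO charge, at B3LYP-D3(BJ)/def2-SVP. Counted that way, C4-C6 stands at 51% of its change in bond order at the transition state, and C8-O7 stands at 35% of its change in bond order. For the pair, on average the two forming bonds stand at 43% of their change in bond order. As to where the saddle point lies along the path, the blind forecast that the transition state would be central holds: this is a central transition state.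

That leaves your question about the height. A convention comes with it: energies are given in electronic energy at ωB97M-V/def2-TZVP//B3LYP-D3(BJ)/def2-SVP in the gas phase, unless something else is named, and a barrier is counted from the separated molecules. The climb comes out as a 28.9 kcal/mol barrier in electronic energy above the separated molecules at ωB97M-V/def2-TZVP//B3LYP-D3(BJ)/def2-SVP in the gas phase. Set against this number, the blind forecast of 27.0 kcal/mol for the barrier in electronic energy above the separated molecules at ωB97M-V/def2-TZVP//B3LYP-D3(BJ)/def2-SVP in the gas phase came out 1.9 kcal/mol too low, which counts as a hit.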